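`CC[CH:4]=[N+:5]=[N-:9].CC[C:1](C)=[S:8]`

An ethyl group and a single hydrogen sit on C4 of `CC[CH:4]=[N+:5]=[N-:9]`, the carbon end of a chain of three atoms that runs through N5, formally positive, to N9, formally negative. A methyl group and an ethyl group sit on C1 of `CC[C:1](C)=[S:8]`, a carbon that is doubly bonded to S8 and carries no hydrogen. The step as a whole is drawn as `CC[CH:4]=[N+:5]=[N-:9].CC[C:1](C)=[S:8]>>CC[C@@H:4]1[N:5]=[N:9][C@:1](C)(CC)[S:8]1`. As drawn, from left to right, this step is a 1,3-dipolar cycloaddition of a diazo compound to a thiocarbonyl group.

The product `CC[C@@H:4]1[N:5]=[N:9][C@:1](C)(CC)[S:8]1` is one neutral molecule built on a five-membered ring of one sulfur, two nitrogens and two carbons. C4-S8 forms, a new bond from the diazo carbon to sulfur, and N9-C1 forms, a new bond from the terminal nitrogen to the thiocarbonyl carbon. C4-N5 drops to a single bond, and S8-C1 drops to a single bond. The drawing parts no pair of bonded atoms. N5 and N9 carry no formal charge in the product, and a double bond joins them. The two reactants contain no stereocentre; in the product, C4 and C1 are stereocentres, each drawn with a defined configuration.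

The geometries come from B3LYP-D3(BJ)/def2-SVP and stay the same at both levels; by reaction energy is meant the difference between the separate, relaxed molecules of the two sides; the comparison is of electronic energies in the gas phase. This step's reaction energy is -35.3 kcal/mol at B3LYP-D3(BJ)/def2-SVP and -31.5 kcal/mol at B3LYP-D3(BJ)/def2-TZVP: the reaction energy shifts by +3.8 kcal/mol. In this class, with 71 steps counted, the median shift is +3.5 kcal/mol and eight of ten fall between +2.7 kcal/mol and +4.6 kcal/mol; this step is among those counted and lies inside that span. For a further step of this class, the estimate of the reaction energy at B3LYP-D3(BJ)/def2-TZVP is the value at B3LYP-D3(BJ)/def2-SVP plus 3.5 kcal/mol, with a margin of 1.1 kcal/mol, as far as that span reaches from the median; that margin is on the change of level alone. Worked on this step, -35.3 kcal/mol plus 3.5 kcal/mol makes -31.8 kcal/mol; the calculation at B3LYP-D3(BJ)/def2-TZVP has -31.5 kcal/mol, 0.3 kcal/mol away, inside the margin. This step's reaction energy is better taken from ωB97M-V/def2-TZVP, which on the same geometries gives -40.5 kcal/mol.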